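The structure is `CCC#[C:8][c:9]1sc(NC(=O)c2ccc(S(=O)(=O)N3CCCCC3)cc2)[n:5][c:4]1-[c:7]1[cH:2]c(C)cc[c:6]1[CH3:3]`. Begin at the piperidine end, a six-membered ring whose nitrogen carries a sulfonyl group. That sulfonyl group sits on a benzene ring, and the opposite corner of this ring carries the carbonyl of an amide. The amide nitrogen is bonded to the carbon between sulfur and N5 of a five-membered thiazole. From N5 the walk reaches C4, and C4 is bonded to C7 of a second benzene ring, which carries methyl groups. The moving part is the bond C4-C7. No bond forms or breaks: this is a turn around the bond that joins two aromatic rings, through the plane. Next to the axis, C9 bears an alkyne carbon, N5 is bare, C6 bears a methyl group and C2 bears a hydrogen. At the top of the barrier C9 faces C2 and N5 faces C6. Both energies and geometries are those of OrbMol v2, which is a neural network potential.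

The forecaster took this arrangement as the gentler of the flat forms, since the opposite one would have driven the methyl against the alkyne side. Here the methyl hydrogens pressed on N5, a contact the forecaster thought softened by the wide exterior angles of the five-membered ring and perhaps by a weak attraction to the lone pair of N5. H2 met C8, which seemed a modest cost as the alkyne is thin, though C8 sat nearer than a simple hydrogen would. The forecaster also allowed the methyl to turn a single hydrogen into the plane and the rings to splay outward at C4 and C7. Regained conjugation between the rings was counted as offsetting part of the strain, and the forecast settled on a minimum clearly twisted yet short of perpendicular. The distant amide and sulfonyl piperidine groups were given almost no part. The barrier was forecast as low, with the methyl and N5 contact as its main cost.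

The calculation opens with the geometry. The potential was trained to match ωB97M-V/def2-TZVPD. In the starting form the twist of one ring against the other is about 50°, at the top of the barrier 0°, in the final form about 50°. At the top of the barrier the torsion angle C9-C4-C7-C6 comes to 180°. At the top of the barrier C4-C7 is 1.49 Å; it is 1.48 Å in the starting form and 1.48 Å in the final form. In the starting form the angle N5-C4-C7 is 121°, at the top of the barrier 119°, in the final form 121°. On the edge where C9 faces C2, the closest contact at the top of the barrier is C8···H2 at 2.22 Å. At the top of the barrier, where N5 meets C6, N5···H3 is down to 2.54 Å. Numbers mean gas-phase electronic energy, measured from the starting form. The energy profile holds a climb of 4.3 kcal/mol to the saddle point. The path was followed from one starting conformer. The end minus the start comes to 0.0 kcal/mol, and the two count as level. A second flat form, C9 beside C6, was left out. Set against the calculation, the forecast of 3.0 kcal/mol for the barrier proved 1.3 kcal/mol too low. The guess for the twist at the start, 47°, lay about 3° too narrow.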